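Hydrogen member, then ethylthio member: `[CH2:6]=[CH:4][CH:5]=[CH2:7].C[N:1]=[O:9]>>C[N:1]1[CH2:6][CH:4]=[CH:5][CH2:7][O:9]1` and `CCS/[CH:7]=[CH:5]/[CH:4]=[CH2:6].C[N:1]=[O:9]>>CCS[C@@H:7]1[CH:5]=[CH:4][CH2:6][N:1](C)[O:9]1`.

One class holds both reactions shown: taken from left to right as drawn, either one is a hetero-Diels-Alder reaction of a diene with a heterodienophile.

One change separates the two structures: where the hydrogen member has a hydrogen on C7, the ethylthio member has an ethylthio group, joined to C7 through its sulfur. On the left-hand side, each member has two molecules. One is an open-chain diene, with its four carbons in the row C6, C4, C5, C7. The other is a nitroso compound, with a methyl group on N1 and a double bond between N1 and O9. On the right-hand side, each member has one molecule, a six-membered ring running N1, C6, C4, C5, C7, O9. Two bonds are new there: C6-N1 forms and C7-O9 forms, and that closes the ring. C4-C5 rises to a double bond. C6-C4, C5-C7 and N1-O9 each drop to a single bond, so the double bonds at those three places are gone, though no pair of bonded atoms comes apart. Now the position of the group. On the left-hand side, the ethylthio group sits on C7, an end of the diene and an atom whose bonds change. On the right-hand side, it sits on that same atom, now a ring carbon bonded to O9, and C7 is drawn there as a stereocentre.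

Only the level changes; the reaction energies stay electronic and in the gas phase; two reaction energies within 1.0 kcal/mol of each other are too close to call; otherwise the more negative one is named as the lower; either member's reaction energy is a difference between the separate, relaxed molecules of the two sides: right-hand side less left-hand side; structures are not part of the comparison: reactants and products are those optimised at B3LYP-D3(BJ)/def2-SVP for both levels.

Taken at M06-2X/def2-TZVP, the reaction energy is -36.9 kcal/mol in the hydrogen member's case and -35.8 kcal/mol in the ethylthio member's; the difference comes to 1.1 kcal/mol, and the lower value belongs to the hydrogen member.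

At ωB97M-V/def2-TZVP, -35.2 kcal/mol is computed as the reaction energy of the hydrogen member, -35.4 kcal/mol as that of the ethylthio member: too close to call, the difference being 0.2 kcal/mol.

The difference, the ethylthio member's reaction energy less the hydrogen member's, is itself a reaction energy: that of a formal exchange, the ethylthio member's reaction run forwards and the hydrogen member's run backwards.

The step from M06-2X/def2-TZVP to ωB97M-V/def2-TZVP changes the reaction energy of the hydrogen member by +1.7 kcal/mol and that of the ethylthio member by +0.4 kcal/mol; the difference reads +1.1 kcal/mol at M06-2X/def2-TZVP and -0.2 kcal/mol at ωB97M-V/def2-TZVP and so changes by 1.3 kcal/mol.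

For 527 pairs from 530 reactions of the class, signs aside, the median is 0.7 kcal/mol for a reaction energy's shift and 0.2 kcal/mol for a difference's change, and 0.5 kcal/mol bounds the change in eight pairs out of ten; 373 pairs can be ranked at M06-2X/def2-TZVP, and at ωB97M-V/def2-TZVP the ranking is unchanged in 354, reversed in none and lost, as too close, in 19; this pair was itself counted.

On a further pair from this class, the difference at M06-2X/def2-TZVP is kept as the estimate at ωB97M-V/def2-TZVP, with 0.5 kcal/mol either way covering eight cases out of ten; the lower member stays the lower in 354 of 373 pairs that can be ranked; for a single reaction energy the median shift is 0.7 kcal/mol, two times the difference's 0.2 kcal/mol or more; what is measured is the change of level, not the error of either level.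

Carried over unchanged, this pair's difference would be off by 1.3 kcal/mol, outside the 0.5 kcal/mol allowed; and a ranking is possible at M06-2X/def2-TZVP (the hydrogen member lower) but not at ωB97M-V/def2-TZVP.

How often such an estimate holds was counted on some computed cases of the class; for further cases it may hold less often.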